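`C/[N:1]=[N+:5](\C)[N-:7]C(=O)C(F)(F)F.C/[CH:2]=[CH:8]/CC#N`

The bonds that have to be made and broken lie between the labelled atoms N1, N5, N7, C2 and C8 of this reaction: `C/[N:1]=[N+:5](\C)[N-:7]C(=O)C(F)(F)F.C/[CH:2]=[CH:8]/CC#N>>C[N:1]1[N:5](C)[N:7](C(=O)C(F)(F)F)[C@H:8](CC#N)[C@H:2]1C`. As drawn, from left to right, this step is a 1,3-dipolar cycloaddition of an azimine to an alkene. The left side holds two separate molecules, each neutral overall. The azimine is an open chain of three nitrogen atoms, N1, N5 and N7. N1 carries a methyl group and is joined to N5 by a double bond. N5 carries another methyl group and the formal positive charge. N7 carries the formal negative charge and a trifluoroacetyl group, attached through its carbonyl carbon. The alkene is an open chain with the double bond C2-C8, drawn trans. C2 carries a methyl group and one hydrogen, and C8 carries a cyanomethyl group and one hydrogen. The right side holds one molecule, a saturated five-membered ring of the atoms N1, N5, N7, C8 and C2: three nitrogen atoms in a row and two carbon atoms. Two new bonds join the two molecules. N1-C2 forms between the nitrogen and the carbon that each carry a methyl group. N7-C8 forms between the acylated nitrogen and the carbon with the cyanomethyl group. N1-N5 drops to a single bond, and C2-C8 drops to a single bond; neither pair of atoms parts. The product has no formal charges. C2 and C8 are stereocentres in the ring, each drawn with a defined configuration. Reaction energies are differences between the separate, relaxed molecules of the two sides; the comparison is of electronic energies in the gas phase; both levels are run on one set of geometries, from B3LYP-D3(BJ)/def2-SVP. The reaction energy of this step is -49.3 kcal/mol at B3LYP-D3(BJ)/def2-SVP, -37.7 kcal/mol at B3LYP-D3(BJ)/def2-TZVP, a shift of +11.6 kcal/mol. Within the class, over 232 counted steps, the same change of level shifts the reaction energy by +10.0 kcal/mol in the median, by +8.5 kcal/mol to +11.5 kcal/mol in eight of ten; this step is among those counted and lies over that span. As to a further step of the class, the class's rule gives its reaction energy at B3LYP-D3(BJ)/def2-TZVP as the one at B3LYP-D3(BJ)/def2-SVP plus 10.0 kcal/mol, usually to within 1.5 kcal/mol, as far as that span reaches from the median; the margin tells how well the one level can stand in for the other in this class, not how accurate either is. Applied to this step, the rule turns -49.3 kcal/mol into -39.3 kcal/mol (plus 10.0 kcal/mol); the value computed at B3LYP-D3(BJ)/def2-TZVP is -37.7 kcal/mol; the difference, 1.6 kcal/mol, is outside the margin.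

How often such an estimate holds was counted on some computed cases of the class; for further cases it may hold less often.

With the geometries unchanged, a better level, ωB97M-V/def2-TZVP, gives this step a reaction energy of -49.7 kcal/mol.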